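How high is the barrier for joining these two molecules, and which of the two new bonds is the shorter at the saddle point?

Here is the step, with labels on the reacting atoms: `N1CC[C@H](c2onc(c2C1)OC[C:1]#[CH:4])C.C1CCC([N:5]=[N+:3]=[N-:7])CC1>>c1(OC[c:1]2[cH:4][n:7][n:3][n:5]2C2CCCCC2)c2c(on1)[C@@H](CCNC2)C`

The drawing shows a cycloaddition of an azide to a terminal alkyne that gives the 1,5-triazole.

Which bonds have to form? Comparing the two sides of the drawing gives the answer: C4-N7 forms, and C1-N5 forms. The product holds a new five-membered ring.

Does anything have to break? In the drawing, C4 and C1 remain bonded in the product, and so do N5 and N3, and N3 and N7. In the reactants, however, C4-C1 is drawn as a triple bond, while N5-N3 and N3-N7 are drawn as the two double bonds of the azide. As drawn, N3 bears the positive formal charge and N7 the negative one.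

What sits on the reacting atoms? C4 carries only its hydrogen. C1 carries a methylene group, and an oxygen atom ties that group to the fused ring system of the substrate. N5 carries the cyclohexyl ring, N3 stands in the middle of the azide, and N7 is its bare terminal nitrogen. The drawing therefore pairs the two substituted atoms, C1 and N5, and joins C4 to the bare N7. The neural network potential OrbMol v2 gave the energies and coordinates. The potential approximates ωB97M-V with def2-TZVPD. Energies and geometries both include a correction from a small network taught on related steps at the potential's target DFT level.

With substituents at one new bond and none at the other, do the two new bonds have the same length at the saddle point? They do not: C4-N7 in the transition state, 2.05 Å, is shorter than C1-N5, 2.19 Å.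

What do the bond orders show for the new bonds and for the three multiple bonds of the reactants? GFN2-xTB provided charges and Wiberg bond orders. The saddle point has a bond order of 0.32 for C4-N7 in the transition state and a bond order of 0.24 for C1-N5. Its three multiple bonds stand at a bond order of 2.56 for C4-C1, a bond order of 1.50 for N5-N3 and a bond order of 2.01 for N3-N7.

How long are the new bonds in the ring of the product? There the structure has C4-N7 of length 1.35 Å at the end of the path and C1-N5 at 1.36 Å at the end of the path.

Which partner gives electrons at the saddle point? On this question the charges are clear: the substrate has given up electron density at the saddle point, and the cyclohexyl azide has taken up electron density at the saddle point.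

How large is the barrier, then? Gas-phase electronic energy is meant, measured from the partners' complex. For this step the calculation arrives at a barrier that comes to 24.4 kcal/mol. The start is one located arrangement of the partners, in one conformer, which need not be the lowest.

And where does the step finish in energy? The substrate and the cyclohexyl azide become the product with a -68.4 kcal/mol reaction energy from the first minimum to the last.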